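`N#Cc1cccc([C@H:1]2[CH:6]=[CH:9][CH2:8][N:3]=[N:7]2)c1>>N#Cc1cccc(/[CH:1]=[CH:6]\[CH:9]=[CH2:8])c1.[N:3]#[N:7]`

`c1cc([C@@H:1]2[CH:6]=[CH:9][CH2:8][N:3]=[N:7]2)co1>>c1cc(/[CH:1]=[CH:6]\[CH:9]=[CH2:8])co1.[N:7]#[N:3]`

The pair shown is made of two reactions of a single class: from left to right as drawn, a retro-Diels-Alder loss of dinitrogen from a 3,6-dihydropyridazine to a diene each time.

The 3-cyanophenyl member and the 3-furyl member share one reacting core. On the left-hand side of each stands a single molecule with a six-membered ring that holds two adjacent nitrogen atoms. The ring runs from C1 through C6, C9, C8, N3 and N7 and back to C1. On the right-hand side of each stand two molecules: an open-chain diene with the carbon chain C1, C6, C9, C8, and dinitrogen, made of N3 and N7. The bonds C1-N7 and C8-N3 are gone on the right-hand side, and the ring is open. C1-C6 and C9-C8 are drawn single on the left-hand side and double on the right-hand side. C6-C9 is drawn double on the left-hand side and single on the right-hand side. N3-N7 is drawn double on the left-hand side and triple on the right-hand side. The one group that is changed is the aryl group on C1: 3-cyanophenyl in one member, 3-furyl in the other. On both sides it sits directly on C1, an atom whose bonds change, and on the right-hand side C1 is a terminal carbon of the diene. The cyano group stands further off, meta to the ring carbon bonded to C1. The furan oxygen stands one atom away from the ring carbon bonded to C1.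

A difference of 1.0 kcal/mol or less is too close to call; above that, the lower reaction energy is the more negative or less positive one; right-hand side less left-hand side, taken between the separate, relaxed molecules of the two sides: that is either member's reaction energy; neither the kind of energy nor the level changes: each number is an electronic reaction energy at B3LYP-D3(BJ)/def2-SVP; the four numbers rest on the structures optimised in the gas phase. The 3-cyanophenyl member's reaction energy in the gas phase amounts to -34.7 kcal/mol, the 3-furyl member's to -36.5 kcal/mol: a difference of 1.8 kcal/mol, and the 3-furyl member lies lower. For the reaction energy in a conductor-like polarizable continuum model of toluene the calculation returns -33.2 kcal/mol for the 3-cyanophenyl member and -35.1 kcal/mol for the 3-furyl member; the difference comes to 1.9 kcal/mol, and the lower value belongs to the 3-furyl member. On paper, the 3-furyl member's reaction forwards and the 3-cyanophenyl member's backwards add up to an exchange, whose energy is the 3-furyl member's reaction energy less the 3-cyanophenyl member's. The shifts from the gas phase to the conductor-like model of toluene are +1.5 kcal/mol (the 3-cyanophenyl member) and +1.4 kcal/mol (the 3-furyl member); that takes the difference from -1.8 kcal/mol to -1.9 kcal/mol: a change of 0.1 kcal/mol. The count for this class covers 315 pairs built from 253 reactions: a pair's difference changes by a median of 0.2 kcal/mol, against 1.7 kcal/mol for a reaction energy alone, both as sizes; in eight pairs out of ten the change is 0.4 kcal/mol or less; 240 pairs can be ranked in the gas phase, and in the conductor-like model of toluene the ranking is unchanged in 233, reversed in none and lost, as too close, in 7; this pair is part of that count. For a pair of the class that was not counted, take the difference in the conductor-like model of toluene to be its value in the gas phase: within 0.4 kcal/mol of that value eight times out of ten; the ranking is kept in 233 of 240 ranked pairs; one reaction energy alone shifts by 1.7 kcal/mol in the median, at least double the 0.2 kcal/mol of a difference; the counts compare one setting with the other and give no verdict on the continuum model. In this pair the difference changes by 0.1 kcal/mol, within the rule's 0.4 kcal/mol; in the gas phase as in the conductor-like model of toluene, the lower reaction energy belongs to the 3-furyl member.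

How often such an estimate holds was counted on some computed cases of the class; for further cases it may hold less often.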